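Which bonds have to be made and broken when this ring gives up carbon dioxide, in `COC(=O)[C:3]1=[C:6](c2cccc(Cl)c2)[CH2:7][C:8](=O)[O:4][CH2:5]1>>COC(=O)[C:3]([C:6](c1cccc(Cl)c1)=[CH2:7])=[CH2:5].O=[C:8]=[O:4]`?

C7-C8 and C5-O4 are the two bonds that have to break, and what has to be made are double bonds between atoms that are neighbours already. As drawn, from left to right, this step is a retro-hetero-Diels-Alder loss of carbon dioxide from a 3,6-dihydro-2-pyranone to a diene. Start with the reactant. It is a ring of six atoms, running C3, C6, C7, C8, O4, C5 and back to C3, with a double bond between C3 and C6. C8 is the lactone carbonyl carbon: it carries an oxygen outside the ring by a double bond and is joined to O4 by a single one. C7 and C5 are methylene carbons, C7 between C6 and C8, and C5 between O4 and C3. C3 bears a methyl ester group, and C6 bears a phenyl ring with chlorine at the meta position. As C7-C8 breaks, C8 leaves C7, and as C5-O4 breaks, O4 leaves C5. These two atoms stay joined to one another and depart with the outer oxygen as carbon dioxide, in which O4-C8 rises to a double bond. On the other side, C7-C6 rises to a double bond and C3-C5 rises to a double bond, and C7 and C5 become the two methylene ends of the diene. C6-C3 drops to a single bond, the link between its two alkene units.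

Each barrier stands above the reactant at its lowest located minimum; one level serves throughout, B3LYP-D3(BJ)/def2-SVP, and the energies are electronic; no structure was relaxed in a solvent model: each such model acts on the gas-phase geometries as they are. This step has a barrier of 39.5 kcal/mol in the gas phase and one of 38.2 kcal/mol in a conductor-like polarizable continuum model of acetonitrile: a change of -1.3 kcal/mol. Across the 493 steps counted in this class, the barrier shifts by a median of -2.4 kcal/mol, in eight of ten steps by -4.2 kcal/mol to -0.8 kcal/mol; this step, itself counted, lies within that span. Turning to a further step of this class, its barrier in the gas phase less 2.4 kcal/mol stands for the one in the conductor-like model of acetonitrile, in most cases within 1.8 kcal/mol, the farthest that the span runs from its median; no error of a continuum model is in that margin, only the spread of the shift; more than half of the median shift is margin here (1.8 kcal/mol of 2.4 kcal/mol): the direction carries to a further step, the size much less so. For the step at hand, 39.5 kcal/mol less 2.4 kcal/mol gives 37.1 kcal/mol; the calculation in the conductor-like model of acetonitrile gives 38.2 kcal/mol, a distance of 1.1 kcal/mol, inside the margin; without the 2.4 kcal/mol of the rule the gap is 1.3 kcal/mol.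

How often such an estimate holds was counted on some computed cases of the class; for further cases it may hold less often.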